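`CC[C@@:4]1(C2CCCC2)[CH2:2][C:8](=O)[O:7]1`

What does exchanging the cyclopentyl group on C4 for a trifluoromethyl group do to the barrier for loss of carbon dioxide from this lactone, and to its transition state? The cyclopentyl reactant is `CC[C@@:4]1(C2CCCC2)[CH2:2][C:8](=O)[O:7]1`, and its ring holds C4, C2, C8 and O7. C4 carries an ethyl group and the cyclopentyl group, and C8 is the carbonyl carbon. In the second member, `CC[C@:4]1(C(F)(F)F)[CH2:2][C:8](=O)[O:7]1`, a trifluoromethyl group stands on C4 in place of the cyclopentyl group. The reaction of the first member is `CC[C@@:4]1(C2CCCC2)[CH2:2][C:8](=O)[O:7]1>>CC[C:4](C1CCCC1)=[CH2:2].O=[C:8]=[O:7]`. C2-C8 and C4-O7 break, while C2-C4 rises to a double bond and O7-C8 rises to a double bond. The group that varies therefore sits directly on an atom that is losing a bond.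

The forecaster pictured C4 taking on positive character as C4-O7 stretched. From the structures one would expect the cyclopentyl group to support that charge and the trifluoromethyl group to oppose it strongly. The forecaster expected the cyclopentyl member to have the lower barrier, by an amount typical of replacing an alkyl group with a strong fluorinated acceptor.

Energies are given in electronic energy at ωB97M-V/def2-TZVP//B3LYP-D3(BJ)/def2-SVP in the gas phase, unless something else is named, and a barrier is counted from the reactant at its lowest located minimum. On the direction of the effect, the blind forecast that the cyclopentyl member would have the lower barrier holds: the barrier in electronic energy above the reactant at its lowest located minimum at ωB97M-V/def2-TZVP//B3LYP-D3(BJ)/def2-SVP in the gas phase for the trifluoromethyl member, 44.6 kcal/mol, is higher than that for the cyclopentyl member, 36.6 kcal/mol. The blind forecast of 5.5 kcal/mol for the gap by which the cyclopentyl member would lie below the other, both barriers taken in electronic energy above the reactant at its lowest located minimum at ωB97M-V/def2-TZVP//B3LYP-D3(BJ)/def2-SVP in the gas phase, came out 2.5 kcal/mol too small. Across the exchange of groups on C4, the barrier in electronic energy above the reactant at its lowest located minimum at ωB97M-V/def2-TZVP//B3LYP-D3(BJ)/def2-SVP in the gas phase of the trifluoromethyl member lies 8.0 kcal/mol above that of the cyclopentyl member.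

The bond to ask about next is C4-O7, the one at the atom that bears the group. The bond orders are of Wiberg's kind, in the IAO basis, at B3LYP-D3(BJ)/def2-SVP. In the optimised structures, C4-O7 at the transition state of the cyclopentyl member, 2.23 Å, is longer than that bond at the transition state of the trifluoromethyl member, 2.13 Å. In terms of bond order, C4-O7 has covered 83% of the way to its product bond order at the transition state of the cyclopentyl member, and C4-O7 has covered 78% of the way to its product bond order at the transition state of the trifluoromethyl member.

The other bond that breaks is C2-C8. For this bond, C2-C8 at the transition state of the trifluoromethyl member, 1.80 Å, is longer than that bond at the transition state of the cyclopentyl member, 1.75 Å, and the share of its change in bond order that C2-C8 has made at the transition state of the trifluoromethyl member, 44%, is larger than that at the transition state of the cyclopentyl member, 36%. Taking each member on its own, at the transition state of the cyclopentyl member, C2-C8 is less advanced than C4-O7, and at the transition state of the trifluoromethyl member, C2-C8 is less advanced than C4-O7. As for the place of each saddle point on the path, the transition state of the cyclopentyl member is central, and the transition state of the trifluoromethyl member is late.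

At the end of the step stand the alkene and carbon dioxide, and the reaction energy in electronic energy between the separate, relaxed molecules of the two sides at ωB97M-V/def2-TZVP//B3LYP-D3(BJ)/def2-SVP in the gas phase for the cyclopentyl member, -3.7 kcal/mol, is higher than that for the trifluoromethyl member, -8.3 kcal/mol. Taken at the level used for the geometries, the barrier in electronic energy above the reactant at its lowest located minimum at B3LYP-D3(BJ)/def2-SVP in the gas phase for the cyclopentyl member, 31.9 kcal/mol, is lower than that for the trifluoromethyl member, 39.3 kcal/mol.

How do the barrier and the C4-O7 distance go together in this pair?

In this pair the lower barrier in electronic energy above the reactant at its lowest located minimum at ωB97M-V/def2-TZVP//B3LYP-D3(BJ)/def2-SVP in the gas phase goes with the longer C4-O7 distance at the transition state.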